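`CO[C:2]1=[CH:6][CH2:1][S:9][CH:7]=[CH:3]1`

S9-C1 is the one bond that has to break, and no pair of atoms that stands unbonded in the reactant has to be joined. The step as drawn runs `CO[C:2]1=[CH:6][CH2:1][S:9][CH:7]=[CH:3]1>>CO/[C:2]([CH:6]=[CH2:1])=[CH:3]/[CH:7]=[S:9]`. As drawn, from left to right, this step is a six-electron ring opening of a 2H-thiopyran, in which the bond from sulfur to the saturated ring carbon breaks, to an open-chain thiocarbonyl compound with a cis middle double bond. The reactant is a six-membered ring of S9, C1, C6, C2, C3 and C7, with the methoxy group on C2. C6-C2 and C3-C7 are the two double bonds of the ring, and C1 is the saturated carbon, joined to S9 and C6. Reading across to the open chain, S9-C7 rises to a double bond, C1-C6 rises to a double bond and C2-C3 rises to a double bond. C6-C2 drops to a single bond, and C3-C7 drops to a single bond. The methoxy group stays on C2, and the chain ends in the methylene carbon C1 on one side and in S9 on the other.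

The saddle point and the minima on either side of it were optimised at B3LYP-D3(BJ)/def2-SVP, and each other level named below is a single point on those same structures. Three questions are open. How high does the saddle point stand above the ring? What does a change of level do to that height on these structures? And how far apart in energy are the ring and the open chain? Unless something else is named, an energy here is an electronic energy at B3LYP-D3(BJ)/def2-SVP in the gas phase and a barrier is counted from the reactant at its lowest located minimum.

The change of level comes first, one single-point level at a time. Start from the geometry's own level and replace it by the first single-point level. With B3LYP-D3(BJ)/def2-SVP as the reference, M06-2X/6-31G(d)//B3LYP-D3(BJ)/def2-SVP gives a barrier, counted from the reactant at its lowest located minimum, that is 5.9 kcal/mol higher, in electronic energy in the gas phase. The second single-point level brings its own functional and its own basis set. With B3LYP-D3(BJ)/def2-SVP as the reference, PBE0-D3(BJ)/def2-TZVP//B3LYP-D3(BJ)/def2-SVP gives a barrier, counted from the reactant at its lowest located minimum, that is 5.6 kcal/mol higher, in electronic energy in the gas phase. As for the height of the saddle point above the ring, level after level on the same structures (the saddle point and the minima on both sides, from B3LYP-D3(BJ)/def2-SVP), the barrier in electronic energy above the reactant at its lowest located minimum in the gas phase reads 20.3 kcal/mol at B3LYP-D3(BJ)/def2-SVP, 26.2 kcal/mol at M06-2X/6-31G(d) and 25.9 kcal/mol at PBE0-D3(BJ)/def2-TZVP.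

The third question concerns the two minima, the ring and the open chain with its thiocarbonyl end. The geometry's own level gives a 9.5 kcal/mol reaction energy at B3LYP-D3(BJ)/def2-SVP in the gas phase, in electronic energy, between the reactant and the product, each at its lowest located minimum. The first single-point level yields a 12.8 kcal/mol reaction energy at M06-2X/6-31G(d)//B3LYP-D3(BJ)/def2-SVP in the gas phase, in electronic energy, between the reactant and the product, each at its lowest located minimum. The second single-point level yields a 15.1 kcal/mol reaction energy at PBE0-D3(BJ)/def2-TZVP//B3LYP-D3(BJ)/def2-SVP in the gas phase, in electronic energy, between the reactant and the product, each at its lowest located minimum.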